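Which bonds have to be made in `C/[CH:9]=[CH:6]/[CH:5]=[CH2:1].COC(=O)OC[CH:2]=[O:4]>>COC(=O)OC[C@H:2]1[CH2:1][CH:5]=[CH:6][C@H:9](C)[O:4]1`? C1-C2 forms and C9-O4 forms, and no pair of atoms loses its bond altogether. C2-O4 drops to a single bond, C1-C5 drops to a single bond, C6-C9 drops to a single bond, and C5-C6 rises to a double bond.

Read the atoms off the drawing with me. C1 is the methylene end of the diene, and C9 carries the methyl group. C2 is the aldehyde carbon, O4 is its oxygen, and C2 also carries the side chain with the carbonate group. What do you get? A product with a ring of six atoms: O4, C2, C1, C5, C6 and C9.

The step drawn here, read from left to right, is a hetero-Diels-Alder reaction of a diene with a heterodienophile.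

Now the saddle point. There the reacting atoms form a ring of six atoms, and the transition state is exo. It was optimised at B3LYP-D3(BJ)/def2-SVP in the gas phase, as were the minima on both sides, and every other level is a single point on those geometries.

You have three questions to ask. How high is the barrier at the geometry's own level? What do the other levels give on these structures? How large is each shift?

Let us take the barriers. Unless the sentence names something else, read every energy as electronic energy at B3LYP-D3(BJ)/def2-SVP in the gas phase and every barrier as measured from the separated molecules. The calculation gives a barrier of 14.2 kcal/mol above the separated molecules, in electronic energy at B3LYP-D3(BJ)/def2-SVP in the gas phase. The single point with a second basis set shows a barrier of 13.7 kcal/mol above the separated molecules, in electronic energy at B3LYP-D3(BJ)/6-31G(d)//B3LYP-D3(BJ)/def2-SVP in the gas phase. A further single point, with a second functional, shows a barrier of 12.6 kcal/mol above the separated molecules, in electronic energy at PBE0-D3(BJ)/def2-SVP//B3LYP-D3(BJ)/def2-SVP in the gas phase.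

And the reaction as a whole, from the two starting molecules to `COC(=O)OC[C@H]1CC=C[C@H](C)O1`? Take the levels in the same order. You begin with a -28.2 kcal/mol reaction energy between the separate, relaxed molecules of the two sides, in electronic energy at B3LYP-D3(BJ)/def2-SVP in the gas phase. The second basis set brings a -28.4 kcal/mol reaction energy between the separate, relaxed molecules of the two sides, in electronic energy at B3LYP-D3(BJ)/6-31G(d)//B3LYP-D3(BJ)/def2-SVP in the gas phase. The second functional brings a -36.4 kcal/mol reaction energy between the separate, relaxed molecules of the two sides, in electronic energy at PBE0-D3(BJ)/def2-SVP//B3LYP-D3(BJ)/def2-SVP in the gas phase.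

Now back to the barrier, and to the shifts. Take the second basis set first: set against B3LYP-D3(BJ)/def2-SVP, B3LYP-D3(BJ)/6-31G(d)//B3LYP-D3(BJ)/def2-SVP moves the barrier, counted from the separated molecules, by 0.5 kcal/mol: the two values count as about the same; both barriers are in electronic energy in the gas phase. Then the second functional: set against B3LYP-D3(BJ)/def2-SVP, PBE0-D3(BJ)/def2-SVP//B3LYP-D3(BJ)/def2-SVP lowers the barrier, counted from the separated molecules, by 1.6 kcal/mol; both barriers are in electronic energy in the gas phase.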